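The bond changes in `C[C:4](=O)[O:3]/[CH:6]=[CH:8]\[CH:9]=[N:5]\c1ccccc1>>C[C:4](=O)[N:5](c1ccccc1)/[CH:9]=[CH:8]\[CH:6]=[O:3]`: N5-C4 forms and O3-C4 breaks. The step drawn here, read from left to right, is a 1,5-shift of an acyl group from oxygen to nitrogen. On the left is an open chain with an acetyl group on O3. C4 carries a methyl group and a carbonyl oxygen, and O3 links it to the vinyl carbon C6, giving an enol ester. C6 is double-bonded to C8, with O3 and C9 cis across that bond, and C9 is double-bonded to N5, an imine nitrogen that bears a phenyl ring. The chain carbons C6, C8 and C9 carry one hydrogen each. On the right is an amide: N5 carries C4, the phenyl ring and C9 through three single bonds. N5-C4 is the new bond and O3-C4 is gone: C4 passes from O3 to N5 with its methyl group and carbonyl oxygen. C6-O3 rises to a double bond, and C6 is now an aldehyde carbon. N5-C9 drops to a single bond, C9-C8 rises to a double bond, and C8-C6 drops to a single bond. N5 and C6 stand cis across the C9-C8 double bond. Reaction energies are differences between the reactant and the product, each at its lowest located minimum; only the level of the energy changes: the geometries are those of B3LYP-D3(BJ)/def2-SVP; all energies are electronic energies in the gas phase. This step's reaction energy reads -2.5 kcal/mol at B3LYP-D3(BJ)/def2-SVP and -2.1 kcal/mol at B3LYP-D3(BJ)/def2-TZVP; that is a shift of +0.4 kcal/mol. For this class (156 counted steps), the shift has its median at +1.5 kcal/mol; +0.6 kcal/mol to +2.4 kcal/mol holds eight of ten; this step, one of those counted, lies under that span. As to a further step of the class, add 1.5 kcal/mol to its reaction energy at B3LYP-D3(BJ)/def2-SVP to estimate the one at B3LYP-D3(BJ)/def2-TZVP, allowing 0.9 kcal/mol, as far as that span reaches from the median; the margin is on the shift between the two levels alone, not on how accurate either level is. Worked on this step, -2.5 kcal/mol plus 1.5 kcal/mol makes -1.0 kcal/mol; the calculation at B3LYP-D3(BJ)/def2-TZVP has -2.1 kcal/mol, a gap of 1.1 kcal/mol, outside the margin.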